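`[CH:4]#[N+:7][NH-:1].CN(C)C(=O)[C:3]1=[CH:5]CCC1`

Two bonds have to be made: C4-C3 and N1-C5. I write the reaction out: `[CH:4]#[N+:7][NH-:1].CN(C)C(=O)[C:3]1=[CH:5]CCC1>>CN(C)C(=O)[C@:3]12CCC[C@H:5]1[NH:1][N:7]=[CH:4]2`.

I read the left side. One partner is a chain of three heavy atoms: C4, N7 and N1. C4 carries one hydrogen and is triple-bonded to N7. N7 carries the positive charge. N1 carries the negative charge and one hydrogen. The other partner is a ring of five carbons, with a double bond between C3 and C5. C3 also bears the dimethylamide group. C5 bears one hydrogen.

Now I read the right side. C4 is bonded to C3. N1 is bonded to C5. The chain and the ring are joined at both ends, so a new ring closes through C3, C4, N7, N1 and C5. I count five members in that ring as drawn. It shares the bond between C3 and C5 with the old ring. C3-C5 drops to a single bond. C4-N7 is drawn triple on the left and double on the right. The formal charges on N7 and N1 are gone on the right. N1 and C5 each keep their hydrogen, and C4 keeps its own. As drawn, no hydrogen moves. No bond inside the dimethylamide group changes as drawn.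

As drawn, from left to right, this step is a 1,3-dipolar cycloaddition of a nitrile imine to an alkene.

Now I follow the path. What follows is electronic energy at B3LYP-D3(BJ)/def2-SVP in the gas phase, with each barrier counted from the complex of the two partners, wherever nothing else is named. Bond orders are Wiberg bond orders in the IAO basis.

Two atom pairs matter to me here: C4 with C3, and N1 with C5. I read their distances. 1% of the way along the stretch of the path in which the bonds change, the electronic energy at B3LYP-D3(BJ)/def2-SVP in the gas phase lies 7.2 kcal/mol above the complex of the two partners; C4-C3 measures 2.66 Å (bond order 0.05), N1-C5 measures 2.74 Å (0.05).

Where does the transition state lie? 30% of the stretch of the path in which the bonds change lies before the transition state.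

How far have the bond changes come there? Judged by how far the bond changes have come at the transition state, 23% on average (under 40% early, over 60% late), the transition state is early; the per cent of the stretch says where it lies on the way, which is another measure.

How high is that saddle point? The calculation gives an 11.5 kcal/mol barrier above the complex of the two partners, in electronic energy at B3LYP-D3(BJ)/def2-SVP in the gas phase. Right beside it stands a 12.9 kcal/mol barrier above the complex of the two partners, in electronic energy at ωB97M-V/def2-TZVP//B3LYP-D3(BJ)/def2-SVP in the gas phase.

The path has a single stage.

I go back to C4-C3 and N1-C5 once more. 100% of the way along the stretch of the path in which the bonds change, the electronic energy at B3LYP-D3(BJ)/def2-SVP in the gas phase lies 43.3 kcal/mol below the complex of the two partners; C4-C3 measures 1.55 Å (bond order 0.96), N1-C5 measures 1.67 Å (0.89).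

At 100% of that stretch the path is not yet at its end: the energy there lies 9.1 kcal/mol above the minimum at the product end of the path. The path as a whole has a reaction energy that comes to -52.4 kcal/mol between the minima at the two ends of the path, in electronic energy at B3LYP-D3(BJ)/def2-SVP in the gas phase.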